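The reaction `c1ccc([C:2]2=[C:7](c3ccncc3)[C:4](=[O:10])[C:8](=[O:6])[O:1]2)cc1>>[O+:6]#[C-:8].c1ccc([C:2](=[O:1])[C:7](c2ccncc2)=[C:4]=[O:10])cc1` breaks two bonds, O1-C8 and C8-C4, and forms none. Both of these bonds end at C8, so this carbon leaves the five-membered ring with O6 still attached. As drawn, the ring holds O1, C2, C7, C4 and C8. C2 bears a phenyl group and C7 a pyridine ring, and these two groups stay attached to the same carbons in the product. C8 is the carbonyl carbon of the ring ester, bonded to O1 and doubly bonded to O6. C4 is a ketone carbon, doubly bonded to O10 and directly bonded to C8.

The four ring atoms left behind, O1, C2, C7 and C4, form an open chain, and their bonds have to be rewritten. O1 keeps a single neighbour, C2, so O1-C2 rises to a double bond. C2 becomes a ketone carbon that carries the phenyl group and is doubly bonded to O1, so C7-C2 drops to a single bond. C4-C7 rises to a double bond. C4 now has two neighbours, C7 and O10, and a double bond to each, which is the cumulated unit of the ketene `[O:10]=[C:4]=[C:7]([C:2](=[O:1])c1ccccc1)c1ccncc1`. C4-O10 is drawn as a double bond on both sides of the reaction. The other fragment is carbon monoxide, `[C-:8]#[O+:6]`, in which C8-O6 is drawn as a triple bond, with a formal negative charge on C8 and a formal positive charge on O6. One molecule thus gives two, and every ring atom stands in one of them.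

How high is the barrier on the way from `O=C1OC(c2ccccc2)=C(c2ccncc2)C1=O` to these two products?

Each number in a solvent rests on single points at the gas-phase geometries, in electronic energy at B3LYP-D3(BJ)/def2-SVP, and is set against the gas phase; the barrier is counted from the minimum at the reactant end of the path; up to 0.5 kcal/mol counts as about the same. For this loss of carbon monoxide the calculation gives a barrier of 33.1 kcal/mol in the gas phase. Acetonitrile raises the barrier by 2.9 kcal/mol in the conductor-like model and raises it by 4.2 kcal/mol in SMD. Toluene raises the barrier by 1.5 kcal/mol in the conductor-like model and raises it by 2.8 kcal/mol in SMD. In the conductor-like model the barrier comes out 1.4 kcal/mol higher in acetonitrile than in toluene. By charge is meant the IAO charge. The labelled atoms are the ring atoms O1, C2, C7, C4 and C8 with the carbonyl oxygens O6 and O10, and the bonds that change at them are O1-C8 and C8-C4, which break, and O1-C2, C8-O6, C4-C7, C7-C2 and C4-O10, whose bond orders change. The labelled atoms bear about as much charge, whatever its sign, at the transition state as at the reactant end of the path. Of every 100 steps computed alike whose labelled atoms bear about as much charge, signs aside, at the transition state, acetonitrile in the conductor-like model lowers the barrier in 46, leaves it about the same in 36 and raises it in 18: this step is one of the 18 with the higher barrier; in SMD acetonitrile raises this step's barrier.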